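A: The forecaster started from these structures: `CN1[CH2:1][CH:5]=[C:4](c2ccc(Br)cc2)[CH2:3]1>>Cn1[cH:1][cH:5][c:4](-c2ccc(Br)cc2)[cH:3]1.[H][H]`. It thought the ring would become aromatic, and it pictured H1 leaving C1 and H3 leaving C3 to join as one molecule of dihydrogen.

B: What class of step is that?

A: The step drawn here, read from left to right, is a loss of dihydrogen from a five-membered ring (a 1,4-elimination across the ring).

B: Read the ring for me.

A: It has five ring atoms: the nitrogen with its methyl group, C1, C5, C4 and C3. C5 and C4 share the drawn double bond, and the bromophenyl group stands on C4. C1 and C3 each carry two hydrogens, and both are bound to the nitrogen. H1-C1 and C3-H3 break, and H1-H3 forms.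

B: What did the forecaster make of the cost?

A: The forecaster reasoned that becoming aromatic would drive the step. It also reasoned that the two carbon-hydrogen bonds would have to stretch far before the new bond gained much strength. That stretching should set the height of the barrier.

B: Does the nitrogen enter into it?

A: The forecaster expected its lone pair to push electron density into the forming ring pi system. That push should lower the cost somewhat. The forecaster weighed these effects and named a figure for the barrier.

B: And the lengths of the breaking bonds?

A: The forecaster reasoned that the two sides would be nearly symmetric. It expected both bonds to stretch by close to the same amount. It argued that the aryl-conjugated side could better stabilize partial radical or cationic character, so C3-H3 should be slightly less stretched than H1-C1.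

B: What about the look of the transition state as a whole?

A: The forecaster concluded that the stretched carbon-hydrogen bonds and a hydrogen-hydrogen distance still beyond its final value would place the transition state midway between the two ends.

B: Now the calculation. What are its terms?

A: The level is ωB97M-V/def2-TZVP//B3LYP-D3(BJ)/def2-SVP in the gas phase and the energies are given in electronic energy, unless something else is named; a barrier is counted from the minimum at the reactant end of the path.

B: How do the two ends of the step compare?

A: The calculation arrives at a reaction energy in electronic energy between the minima at the two ends of the path at ωB97M-V/def2-TZVP//B3LYP-D3(BJ)/def2-SVP in the gas phase that comes to 4.8 kcal/mol.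

B: How high is the climb?

A: The step needs a barrier of 48.0 kcal/mol in electronic energy above the minimum at the reactant end of the path at ωB97M-V/def2-TZVP//B3LYP-D3(BJ)/def2-SVP in the gas phase. The blind forecast of 43.0 kcal/mol for the barrier in electronic energy above the minimum at the reactant end of the path at ωB97M-V/def2-TZVP//B3LYP-D3(BJ)/def2-SVP in the gas phase came out 5.0 kcal/mol too low.

B: Take H1-C1 next.

A: The optimised structures have H1-C1 measuring 1.12 Å at the reactant end of the path and H1-C1 measuring 1.51 Å at the transition state. The forecast of 1.50 Å for H1-C1 came out 0.01 Å too short, which counts as a hit.

B: And the other side of the ring, C3-H3?

A: Here the computed geometry has C3-H3 measuring 1.12 Å at the reactant end of the path and C3-H3 measuring 1.49 Å at the transition state. The forecast of 1.48 Å for C3-H3 came out 0.01 Å too short, which counts as a hit.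

B: What of the new bond between the hydrogens?

A: The computed path passes through H1-H3 measuring 1.12 Å and ends with H1-H3 measuring 0.76 Å at the product end of the path. The motion across the saddle is a vibration with a single imaginary frequency of 1643i cm-1. H1-H3 makes up 59% of the stretching of the three forming and breaking bonds in the imaginary mode.

B: What about the bonding itself?

A: Bond orders are Wiberg bond orders in the IAO basis and charges are IAO charges, at B3LYP-D3(BJ)/def2-SVP. The three bonds to hydrogen come to a bond order of 0.47 for H1-C1 at the transition state, a bond order of 0.49 for C3-H3 and a bond order of 0.39 for H1-H3. Inside the ring the calculation has a bond order of 1.22 for C1-C5, a bond order of 1.17 for C4-C3 and a bond order of 1.58 for C5-C4.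

B: How far has the change gone overall?

A: The three forming and breaking bonds have made 45% of their change in bond order on average. The two breaking bonds show a synchronicity of 0.94 at the transition state.

B: Where on the path does the transition state lie, then?

A: The blind forecast that the transition state would be central holds: this is a central transition state.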